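Start with the drawing, and with what sits on the atoms that react: `C[CH:5]=[N+:6]=[N-:7].C/[CH:4]=[N:2]/c1ccc(Cl)cc1>>C[C@H:5]1[N:6]=[N:7][N:2](c2ccc(Cl)cc2)[C@@H:4]1C`. What do you see there? C5, the carbon end of the diazo unit, carries a methyl group and one hydrogen; C4, the imine carbon, carries a methyl group and one hydrogen as well; N2, the imine nitrogen, carries a para-chlorophenyl ring. As drawn, from left to right, this step is a 1,3-dipolar cycloaddition of a diazo compound to an imine. Which molecules stand on each side? On the left you have diazoethane, with the chain C5, N6, N7, and the imine, with C4 doubly bonded to N2. On the right you have one molecule, a triazoline: a five-membered ring that runs C5, N6, N7, N2, C4 and closes back on C5. What is new on the product side? Two bonds form: C5-C4 joins the two carbons, and N7-N2 joins the two nitrogens. And what is gone? C5-N6 drops to a single bond, and C4-N2 drops to a single bond. The formal positive charge on N6 and the formal negative charge on N7 are absent on the right. In the product, C4 and C5 are both drawn as stereocentres. One set of geometries, optimised at B3LYP-D3(BJ)/def2-SVP, serves both levels; a reaction energy is the difference between the separate, relaxed molecules of the two sides; all energies are electronic energies in the gas phase. For this step the calculation gives a reaction energy of -28.9 kcal/mol at B3LYP-D3(BJ)/def2-SVP and of -22.8 kcal/mol at B3LYP-D3(BJ)/def2-TZVP: a shift of +6.1 kcal/mol. Among the 68 steps counted for this class, shifts run from +5.6 kcal/mol to +8.4 kcal/mol in eight cases of ten, with a median of +6.8 kcal/mol; this step, one of those counted, lies inside that span. With a further step of this class in hand, add 6.8 kcal/mol to the value at B3LYP-D3(BJ)/def2-SVP, and the result estimates its reaction energy at B3LYP-D3(BJ)/def2-TZVP, usually to within 1.6 kcal/mol, as far as that span reaches from the median; it is the shift's spread that the margin measures: how near either level comes to the true value is another matter. This step by the rule: -28.9 kcal/mol plus 6.8 kcal/mol comes to -22.1 kcal/mol; the value computed at B3LYP-D3(BJ)/def2-TZVP is -22.8 kcal/mol; 0.7 kcal/mol apart, inside the margin.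

How often such an estimate holds was counted on some computed cases of the class; for further cases it may hold less often.

For steps of this kind the more reliable ωB97M-V/def2-TZVP puts the reaction energy about 9 kcal/mol lower than B3LYP-D3(BJ)/def2-TZVP does, which would make it about -32 kcal/mol for this step.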